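The bonds to be made and broken can be read from the reaction as drawn, `N#CC[C:3](CC#N)=[C:7]=O.C[C:6]#[CH:9]>>C[C:6]1=[CH:9][C:7](=O)[C:3]1(CC#N)CC#N`. As drawn, from left to right, this step is a [2+2] cycloaddition of a ketene with an alkyne to a cyclobutenone. Two bonds form, C3-C6 and C7-C9, each between a carbon atom of the ketene and a carbon atom of the alkyne. The ketene `N#CC[C:3](=[C:7]=O)CC#N` contributes C3 and C7, which share a double bond; C7 also carries a doubly bonded oxygen atom, and C3 carries two cyanomethyl groups. The alkyne `[CH:9]#[C:6]C` contributes C6 and C9, which share a triple bond; C6 carries a methyl group, and C9 carries a hydrogen atom. The drawing fixes the orientation: the new bond C3-C6 joins the carbon with the two cyanomethyl groups to the carbon with the methyl group, and the new bond C7-C9 joins the carbonyl carbon to the carbon with the hydrogen atom. On the product side, C3-C7 drops to a single bond, and C6-C9, a triple bond in the alkyne, is a double bond. The two molecules of the left side are one molecule on the right, the cyclobutenone `C[C:6]1=[CH:9][C:7](=O)[C:3]1(CC#N)CC#N`, which has a four-membered ring of carbon atoms. In this product C3 has four single bonds, and C7 is a ketone carbon. Both reaction energies are differences between the separate, relaxed molecules of the two sides, product side less reactant side; the class is one in which two molecules become one; the geometries, the harmonic frequencies and the energies all come from one level, B3LYP-D3(BJ)/def2-SVP in the gas phase; each species counts as an ideal gas at 1 atm, 298.15 K. This step has an electronic reaction energy of -50.2 kcal/mol; in free energy it stands at -34.3 kcal/mol: a correction of +15.9 kcal/mol. Two molecules end as one, so free motion has turned into vibration: the entropy term alone comes to +13.2 kcal/mol; the rest of the correction, +2.7 kcal/mol, is zero-point energy and thermal enthalpy. Leaving the class aside and counting all 22,021 computed steps in which two molecules become one, none larger than 28 non-hydrogen atoms, the corrections centre on a median of +18.1 kcal/mol, with four in five between +16.1 kcal/mol and +19.7 kcal/mol; without a class to go by, the estimate is the electronic reaction energy plus 18.1 kcal/mol, give or take 2.0 kcal/mol. The margin is too narrow for some kinds of joining, though, whose correction is only about 15 kcal/mol. Among 76 counted steps of this class the median correction is +15.9 kcal/mol; +15.0 kcal/mol to +17.3 kcal/mol holds four in five; this step lies inside that range. For a further step of the class: add 15.9 kcal/mol to its electronic reaction energy to obtain the one in free energy; margin 1.4 kcal/mol, that range's farthest reach from its median; what the margin covers is the correction's spread, not the error of a reaction energy. On this step the coarser rule gives -32.1 kcal/mol against -34.3 kcal/mol computed: 2.2 kcal/mol apart, outside the coarser rule's margin of 2.0 kcal/mol. With the class's median, -50.2 kcal/mol plus 15.9 kcal/mol, the estimate for this step, -34.3 kcal/mol, meets the computed value to the tenth; the nearer estimate is the class's.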